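In the reactant `C/[N:5]=[C:1](\C)[O:6][c:7]1ccc(-c2ccco2)cc1`, N5 carries a methyl group and is joined by a double bond to C1, which carries a second methyl group. C1 is also bonded to O6, and O6 links C1 to C7, a carbon of a benzene ring. Para to C7, that ring bears a furan ring. N5 and C7 are not bonded in the reactant; they are connected only through C1 and O6. In the product `C[C:1](=[O:6])[N:5](C)[c:7]1ccc(-c2ccco2)cc1`, the same aryl group stands on N5, and O6 is a carbonyl oxygen on C1. Reactant and product are isomers: the aryl group moves from O6 to N5, while the furan ring and both methyl groups keep their places. C7-N5 forms and C7-O6 breaks, O6-C1 rises to a double bond and C1-N5 drops to a single bond.

From these structures, the forecaster pictured an intramolecular attack of N5 on C7, a substitution at the aryl carbon. The forecaster reasoned that the constrained geometry and the disturbed ring at C7 would make this step costly. The forecaster argued that the furyl ring would donate density into the arene and make C7 less electrophilic. The forecaster judged that the barrier would stand well above that of a favourable substitution. The forecaster reasoned that C7-N5 would change before C7-O6 because expelling the oxygen would be costly until the ring had taken up density from N5. The forecaster expected a single transition state with no true intermediate. The forming and breaking events should be staggered, which would give the path two stages. The forecaster judged that a strongly exothermic but heavily reorganizing step would have its transition state near the middle of the path.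

The path can now be followed from the reactant end. The level is B3LYP-D3(BJ)/def2-SVP in the gas phase and the energies are given in electronic energy, unless something else is named; a barrier is counted from the minimum at the reactant end of the path; by bond order is meant the Wiberg bond order in the IAO basis. The atom to watch is C7, through its bonds to N5 and O6. 3% into the stretch of the path in which the bonds change, the electronic energy at B3LYP-D3(BJ)/def2-SVP in the gas phase stands at 18.6 kcal/mol above the minimum at the reactant end of the path; C7-N5 is 2.22 Å long (bond order 0.06), C7-O6 is 1.42 Å long (0.93).

Where does the transition state lie? The transition state lies at 43% of the stretch of the path in which the bonds change. The next question is the height of this saddle point. The calculation gives a barrier in electronic energy above the minimum at the reactant end of the path at B3LYP-D3(BJ)/def2-SVP in the gas phase that comes to 40.1 kcal/mol. Beside it stands a barrier in electronic energy above the minimum at the reactant end of the path at ωB97M-V/def2-TZVP//B3LYP-D3(BJ)/def2-SVP in the gas phase that comes to 40.3 kcal/mol. On the height of the saddle point, the blind forecast of 40.0 kcal/mol for the barrier in electronic energy above the minimum at the reactant end of the path at B3LYP-D3(BJ)/def2-SVP in the gas phase lies 0.1 kcal/mol under the calculated value and counts as a hit. The blind forecast that the transition state would be central holds: judged by how far the bond changes have come, the transition state is central.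

On the product side of the saddle point, the same two bonds at C7 are the ones to read. 75% into the stretch of the path in which the bonds change, the electronic energy at B3LYP-D3(BJ)/def2-SVP in the gas phase stands at 16.8 kcal/mol above the minimum at the reactant end of the path; C7-N5 is 1.56 Å long (bond order 0.89), C7-O6 is 2.04 Å long (0.13).

How do the two changes at C7 stand to each other along the path? C7-N5 is half changed at 43% of the stretch of the path in which the bonds change, and C7-O6 is half changed at 49% of that stretch. The blind forecast that C7-N5 would change before C7-O6 along the path has the numbers leaning in its favour: they put C7-N5 ahead, though not by enough on every measure for a firm call. As for the shape of the whole path, the forecast that the path would run in two stages does not hold: the path runs in one stage.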